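`CCO[C:8]1=[C:9](C#N)[C@@H:5]2O[C@H:2]1[CH:3]=[CH:4]2`

The two bonds that have to break are C5-C4 and C2-C3, and you find them in `CCO[C:8]1=[C:9](C#N)[C@@H:5]2O[C@H:2]1[CH:3]=[CH:4]2>>CCO[c:8]1[c:9](C#N)[cH:5]o[cH:2]1.[CH:4]#[CH:3]`. As drawn, from left to right, this step is a retro-Diels-Alder loss of an alkyne from a 7-oxanorbornadiene to a furan. And what has to be made? You will find no new link between atoms that start apart, only changes of order in bonds already drawn. Take the reactant. C2 and C5 are the two bridgeheads, each with one hydrogen, and one oxygen bridges them. What else joins them? Two carbon bridges do. One is the double bond C3-C4, with one hydrogen on each carbon, C3 on C2 and C4 on C5. The other is the double bond C8-C9, with C8 on C2 and C9 on C5; an ethoxy group sits on C8 and a cyano group on C9. Count the rings: the six carbons form a six-membered ring, and the oxygen bridge divides it into two five-membered rings. What do you get on the other side? C3-C4 rises to a triple bond in acetylene, a separate molecule. In the other product, C5-C9 and C8-C2 each rise to a double bond, and C9-C8 drops to a single bond. The new ring is a furan of five atoms, closed through the oxygen, and C2 and C5 now each bear one hydrogen and one double bond. In this class one molecule passes through the saddle point; its barriers here are measured from the reactant at its lowest located minimum, at B3LYP-D3(BJ)/def2-SVP, on that level's own geometries and harmonic frequencies, the gas ideal at 1 atm, 298.15 K. The Gibbs free energy of activation is the electronic barrier plus the changes in zero-point energy and thermal enthalpy, plus the entropy term, which is minus the temperature times the change in entropy. This step has an electronic barrier of 42.5 kcal/mol; in free energy it stands at 38.4 kcal/mol: a correction of -4.1 kcal/mol. -1.3 kcal/mol is the entropy term by itself: translation and nearly all rotation of the single molecule carry through to the saddle point unchanged. Over 222 counted steps of the class: a median correction of -3.8 kcal/mol, -4.3 kcal/mol to -3.0 kcal/mol for four in five; this step's correction lies inside that range. The rule to carry over: electronic barrier less 3.8 kcal/mol gives the barrier in free energy, within 0.8 kcal/mol for at least four in five counted steps. The rule's answer for this step is 38.7 kcal/mol, the calculated barrier 38.4 kcal/mol; they part by 0.3 kcal/mol: inside the margin.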